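`CC/[CH:7]=[CH:2]/[CH2:3][O:5][C:8]#[N:6]`

Student: If I quote a barrier for this rearrangement, how much does the number depend on the level I name with it?

Tutor: Start with the bonds. N6-C7 forms and O5-C3 breaks. In the starting material `CC/[CH:7]=[CH:2]/[CH2:3][O:5][C:8]#[N:6]` the oxygen O5 links the methylene carbon C3 to the cyano carbon C8, and C8 carries the terminal nitrogen N6. The drawn double bond lies between C2 and C7, and C7 bears the ethyl group. In the product `CC[C@H:7]([CH:2]=[CH2:3])[N:6]=[C:8]=[O:5]` the nitrogen is attached to C7. C3-C2 rises to a double bond, while C2-C7 drops to a single bond. At the other end C8-O5 rises to a double bond, and N6-C8, drawn triple at the start, is drawn double in the product. Follow the atoms round: C7, C2, C3, O5, C8, N6. At the saddle point the reacting atoms form a ring of six atoms.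

The saddle point and the minima on both sides were optimised at B3LYP-D3(BJ)/def2-SVP in the gas phase; each other level is a single point on those geometries. How high is the barrier at the geometry's own level? What do the other levels give? By how much does each differ from the first?

A convention before any energy: energies are given in electronic energy at B3LYP-D3(BJ)/def2-SVP in the gas phase, unless something else is named, and a barrier is counted from the reactant at its lowest located minimum. For the climb from the cyanate to the saddle point, the optimisation yields a barrier of 12.7 kcal/mol in electronic energy above the reactant at its lowest located minimum at B3LYP-D3(BJ)/def2-SVP in the gas phase.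

Now the other levels, one name at a time. The single point beside it has a barrier of 14.9 kcal/mol in electronic energy above the reactant at its lowest located minimum at B3LYP/def2-SVP//B3LYP-D3(BJ)/def2-SVP in the gas phase. Next comes a barrier of 16.0 kcal/mol in electronic energy above the reactant at its lowest located minimum at PBE0-D3(BJ)/def2-SVP//B3LYP-D3(BJ)/def2-SVP in the gas phase. Then there is a barrier of 14.4 kcal/mol in electronic energy above the reactant at its lowest located minimum at PBE0-D3(BJ)/def2-TZVP//B3LYP-D3(BJ)/def2-SVP in the gas phase. The remaining level has a barrier of 17.3 kcal/mol in electronic energy above the reactant at its lowest located minimum at ωB97X-D/def2-TZVP//B3LYP-D3(BJ)/def2-SVP in the gas phase.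

The reaction energy at the geometry's own level is a separate matter: the calculation finds a reaction energy of -29.7 kcal/mol in electronic energy between the separate, relaxed molecules of the two sides at B3LYP-D3(BJ)/def2-SVP in the gas phase.

Finally the shifts, in the same order. Going from B3LYP-D3(BJ)/def2-SVP to B3LYP/def2-SVP//B3LYP-D3(BJ)/def2-SVP, in electronic energy in the gas phase, raises the barrier, counted from the reactant at its lowest located minimum, by 2.2 kcal/mol. Going from B3LYP-D3(BJ)/def2-SVP to PBE0-D3(BJ)/def2-SVP//B3LYP-D3(BJ)/def2-SVP, in electronic energy in the gas phase, raises the barrier, counted from the reactant at its lowest located minimum, by 3.3 kcal/mol. Going from B3LYP-D3(BJ)/def2-SVP to PBE0-D3(BJ)/def2-TZVP//B3LYP-D3(BJ)/def2-SVP, in electronic energy in the gas phase, raises the barrier, counted from the reactant at its lowest located minimum, by 1.7 kcal/mol. Going from B3LYP-D3(BJ)/def2-SVP to ωB97X-D/def2-TZVP//B3LYP-D3(BJ)/def2-SVP, in electronic energy in the gas phase, raises the barrier, counted from the reactant at its lowest located minimum, by 4.6 kcal/mol.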